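In `CCC(=O)[N-:1][N+:2](C)=[CH2:5].Cl[C:8]#[CH:9]>>CCC(=O)[N:1]1[N:2](C)[CH2:5][CH:9]=[C:8]1Cl`, the bonds to be made are C5-C9 and N1-C8. As drawn, from left to right, this step is a 1,3-dipolar cycloaddition of an azomethine imine to an alkyne. One molecule, `CCC(=O)[N-:1][N+:2](C)=[CH2:5]`, holds a chain of three reacting atoms: N1, N2 and C5. N1 bears the negative charge and a propanoyl group, joined through its carbonyl carbon. N2 bears the positive charge and a methyl group, and it is double-bonded to C5, a methylene end. The other molecule, `Cl[C:8]#[CH:9]`, is chloroacetylene: a carbon-carbon triple bond between C8, which bears the chlorine, and C9, which bears a hydrogen. No sigma bond has to be broken, but two multiple bonds give up a bond each: C5-N2 drops to a single bond, and C9-C8 goes from a triple to a double bond. What is new in the product, `CCC(=O)[N:1]1[C:8](Cl)=[CH:9][CH2:5][N:2]1C`, is a five-membered ring with no formal charges, in which C8 bears the chlorine beside N1, and C9 bears its hydrogen on the ring's one carbon-carbon double bond. Counted from the separated molecules: electronic energies, gas phase, geometries from B3LYP-D3(BJ)/def2-SVP throughout. At M06-2X/def2-TZVP this step's barrier is 11.5 kcal/mol, at ωB97M-V/def2-TZVP 10.5 kcal/mol: a move by -1.0 kcal/mol. Of its class 54 steps are computed alike: for them that move has a median of -0.8 kcal/mol, and eight of ten lie between -1.3 kcal/mol and -0.4 kcal/mol: this step lies inside that span. Take the barrier at M06-2X/def2-TZVP of a next step computed alike and add the median of its class; the barrier at ωB97M-V/def2-TZVP should lie within 0.5 kcal/mol of that: in the class itself that held for eight of ten or more of the steps. With nothing added this step's barriers at M06-2X/def2-TZVP and at ωB97M-V/def2-TZVP lie 1.0 kcal/mol apart; the class's median added gives a sum of 10.7 kcal/mol, 0.2 kcal/mol away: within the allowance. This step belongs to the 54 steps counted.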